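On seeing the structures, the forecaster thought of a shift of an ethyl carbon between two neighbouring heteroatoms. The reactant `[H]/N=C(\C)[N@H+:6]([O-:9])[CH2:8]C` carries a formal positive charge on N6 and a formal negative charge on O9, and these two atoms are bonded to each other. The methylene carbon C8 of the ethyl group is bonded to N6. In the product `[H]/N=C(\C)[NH:6][O:9][CH2:8]C` the same carbon is bonded to O9, and neither N6 nor O9 carries a formal charge. Between the two drawn structures, C8-N6 breaks and C8-O9 forms. The three reacting atoms form a ring of three at the saddle point.

The forecaster reasoned that C8 would have to bridge N6 and O9 while keeping partial bonding to both. It reasoned that such a bridged arrangement would be costly for a saturated carbon, and that a primary carbon would offer poor support for any positive character it might develop. The forecaster thought that the amidine fragment could take up some charge at N6, and that the anionic oxygen should be a good nucleophile. In the forecaster's view these aids would be outweighed by the cost of the bridge, so a high barrier was expected.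

On the position of the transition state, the forecaster argued from two opposed considerations. It reasoned that quenching the charge separation should make the product the more stable side, which would push the transition state toward the reactant. The forecaster judged that the small ring would nevertheless force the two partial bonds to comparable lengths, so a central transition state was expected. Both C8-N6 and C8-O9 were expected to be stretched, partial bonds of nearly equal length.

The geometry of the saddle point comes before the energies. The calculation gives 1.92 Å for C8-N6 and 1.95 Å for C8-O9 at the transition state. How much bonding these distances carry needs a definition: the charges are IAO charges and the bond orders are of Wiberg's kind, in the IAO basis, at B3LYP-D3(BJ)/def2-SVP on the data set's geometries. The calculation then gives C8-N6 with a bond order of 0.41 at the transition state and C8-O9 with a bond order of 0.37. On how far each bond has changed: C8-N6 has made 56% of its change in bond order, and C8-O9 has made 34% of its change in bond order. At the transition state, C8-O9 is less advanced than C8-N6. For the pair, the two forming and breaking bonds have made 45% of their change in bond order on average at the transition state. The charges on the three ring atoms are, by the calculation, a charge of -0.09 e on N6, a charge of 0.01 e on C8 and a charge of -0.57 e on O9.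

The height of the saddle point is the remaining question, and it needs a convention: the level is B3LYP-D3/TZVP in the gas phase and the energies are given in electronic energy, unless something else is named; a barrier is counted from the reactant as the data set optimised it on its own. The energies are the RGD1 data set's own, at B3LYP-D3/TZVP; the set assigned the saddle point to this reaction with a trained classifier and reports no path followed from it at a DFT level; bond orders and charges are ours, at B3LYP-D3(BJ)/def2-SVP on the data set's geometries. The data set lists this step in the opposite direction: the side told here as the reactant is the one that it lists as the product, and the barrier told here is counted from the data set's own energies of the saddle point and of that side. For the shift of C8 the calculation gives a 55.0 kcal/mol barrier in electronic energy at B3LYP-D3/TZVP in the gas phase (above the reactant as the data set optimised it on its own). The balance between the two sides comes out of the calculation as a reaction energy of -19.5 kcal/mol in electronic energy at B3LYP-D3/TZVP in the gas phase (between the molecules of the two sides, each as the data set optimised it on its own). For the way back the calculation gives a reverse barrier of 74.5 kcal/mol in electronic energy at B3LYP-D3/TZVP in the gas phase (above the product as the data set optimised it on its own).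

The verdicts can now be set beside these values, item by item. On the breaking bond: the blind forecast of 2.05 Å for C8-N6 at the transition state was 0.13 Å too long, which counts as a hit. On the forming bond: the forecast of 2.00 Å for C8-O9 was 0.05 Å too long, which counts as a hit. On the position of the saddle point: the blind forecast that the transition state would be central holds: the transition state is central. On the barrier: the blind forecast of 45.0 kcal/mol for the barrier in electronic energy at B3LYP-D3/TZVP in the gas phase (above the reactant as the data set optimised it on its own) was 10.0 kcal/mol too low.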